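Begin at the reactant end of the path, before any bond has started to change. The step as drawn is `C[Si](C)(C)[C@H:3]1[CH:5]=[CH:7][O:1]1>>C[Si](C)(C)/[CH:3]=[CH:5]\[CH:7]=[O:1]`. The step drawn here, read from left to right, is a four-electron ring opening of a 2H-oxete.

What do you have on the left? The reactant is a four-membered ring made of one oxygen and three carbons. Walk round it by the labels: O1 is bonded to C3, C3 to C5, C5 to C7, and C7 back to O1. C5 and C7 share the double bond of the ring, and C3 is the saturated ring carbon, a stereocentre as drawn.

And on the right? The product is an open chain that runs C3, C5, C7, O1. It is an aldehyde: C7 is the aldehyde carbon and O1 its oxygen, with a trimethylsilyl group at the other end of the chain.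

Which bonds change on the way across? O1-C3 breaks, and it is the one bond that breaks here. No bond forms between atoms that were apart in the reactant, as O1 and C7, C7 and C5, and C5 and C3 are bonded on both sides of the arrow. Those three bonds change their order instead. O1-C7 rises to a double bond. C5-C3 rises to a double bond. C7-C5 drops to a single bond.

What does this step carry at its reacting atoms? The one substituent on the ring is the trimethylsilyl group, and it stands on C3: silicon is bonded directly to C3 and bears three methyl groups. C3 also bears one hydrogen, and it is an end of the breaking bond. C5 and C7 each bear one hydrogen, and O1 bears no group at all. In the product the trimethylsilyl group is still on C3, and the C5-C3 double bond is drawn cis, with silicon and C7 on the same side.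

Now take the path from this ring to that chain. Where along it does the saddle point lie, and where does that place this step among its class?

A bond's progress is the share made of its change in Wiberg bond order from end to end of the path; the energies, electronic, in the gas phase, at B3LYP-D3(BJ)/def2-SVP, count from the minimum at the reactant end of the path. 23.8 kcal/mol is the barrier, -30.0 kcal/mol the reaction energy. The saddle point has O1-C3 at 2.01 Å (bond order 0.53). The breaking bond has come 46% of its way at the saddle point; the 209 steps of its class computed alike show a median of 48%, eight of ten between 45% and 57%: this step lies at the lower edge of that span. Cut in two at their median reaction energy, -27.6 kcal/mol, these steps part so: the more downhill half has its saddle points at a median of 48%, the other half at 50%: in this class the two halves do not part clearly; this step is of the more downhill half. The 87 classes computed alike, cut in three by their median reaction energies: in the most downhill third (-107.9 kcal/mol to -31.5 kcal/mol) the classes' saddle points lie at a median of 27%, in the middle third at 39%, in the third at the uphill end (-9.5 kcal/mol to +39.7 kcal/mol) at 51%; this step's class, at -27.6 kcal/mol, is of the middle third; for related steps textbooks know this direction, the more downhill the earlier the saddle point, as the Hammond postulate.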